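`[CH3:1][OH:5].CCOC(C)(C)[CH:7]=[O:3]>>[CH2:1]=[O:5].CCOC(C)(C)[CH2:7][OH:3]`

`[CH3:1][OH:5].CC(C)(c1ccccn1)[CH:7]=[O:3]>>[CH2:1]=[O:5].CC(C)(c1ccccn1)[CH2:7][OH:3]`

Taken from left to right as drawn, the one reaction is an uncatalysed transfer of two hydrogens from an alcohol to a carbonyl group and so is the other.

Both reactions have methanol on the left-hand side, with H1 on C1 and H5 on O5, and formaldehyde, the pair C1 and O5, on the right-hand side. The other molecule on the left-hand side is in each member an aldehyde, whose carbonyl group of C7 and O3 is attached to a carbon carrying two methyl groups; on the right-hand side it stands as a primary alcohol. The right-hand side holds two bonds absent on the left-hand side: the new bond H1-C7 and the new bond H5-O3. Two bonds are gone: H1-C1 is lost, and O5-H5 is lost. C1-O5 rises to a double bond, and C7-O3 drops to a single bond. One group differs between the two reactions, the third substituent on the carbon with the two methyl groups. In the ethoxy member it is an ethoxy group, bound through its oxygen; in the 2-pyridyl member it is a six-membered ring with one nitrogen, bound through the ring carbon next to that nitrogen. On both sides of each reaction, this group sits on the carbon next to C7, on no atom whose bonds change, and in the molecule of C7 and O3, apart from C1 and O5.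

Either member's reaction energy is a difference between the separate, relaxed molecules of the two sides: right-hand side less left-hand side; neither the kind of energy nor the medium changes: each number is an electronic reaction energy in the gas phase; at neither level is a structure relaxed again: reactants and products stand as optimised at B3LYP-D3(BJ)/def2-SVP; a difference of 1.0 kcal/mol or less is too close to call; above that, the lower reaction energy is the more negative or less positive one.

At B3LYP/def2-SVP, 2.2 kcal/mol is computed as the reaction energy of the ethoxy member, 1.7 kcal/mol as that of the 2-pyridyl member; with a difference of 0.5 kcal/mol no lower member is named.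

At B3LYP-D3(BJ)/def2-SVP the reaction energy of the ethoxy member is 1.5 kcal/mol and that of the 2-pyridyl member 0.4 kcal/mol: the 2-pyridyl member is lower in reaction energy by 1.1 kcal/mol.

On paper, the 2-pyridyl member's reaction forwards and the ethoxy member's backwards add up to an exchange, whose energy is the 2-pyridyl member's reaction energy less the ethoxy member's.

The ethoxy member's reaction energy shifts by -0.7 kcal/mol between B3LYP/def2-SVP and B3LYP-D3(BJ)/def2-SVP; the 2-pyridyl member's shifts by -1.3 kcal/mol; that takes the difference from -0.5 kcal/mol to -1.1 kcal/mol: a change of 0.6 kcal/mol.

The count for this class covers 249 pairs built from 225 reactions: this change of level shifts a reaction energy by 0.6 kcal/mol and the difference within a pair by 0.2 kcal/mol, median sizes; in eight pairs out of ten the difference changes by at most 0.4 kcal/mol; a lower member is named at B3LYP/def2-SVP in 162 pairs; at B3LYP-D3(BJ)/def2-SVP that member stays lower in 152, gives way in none, and the call is too close in 10; this pair was itself counted.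

Given a further pair from this class, no correction is applied: the difference at B3LYP/def2-SVP is taken over at B3LYP-D3(BJ)/def2-SVP, and eight times out of ten that misses by 0.4 kcal/mol or less; in 152 of the 162 ranked pairs the lower member stays the same; for a single reaction energy the median shift is 0.6 kcal/mol, two times the difference's 0.2 kcal/mol or more; whether either level is right in itself, these counts do not say.

The rule, applied to this pair, misses by 0.6 kcal/mol, outside the 0.4 kcal/mol allowed; and a ranking is possible at B3LYP-D3(BJ)/def2-SVP (the 2-pyridyl member lower) but not at B3LYP/def2-SVP.

How often such an estimate holds was counted on some computed cases of the class; for further cases it may hold less often.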